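Let us put on the board what the forecaster could see: the two drawn structures, the list of bonds that change, the level and the medium. It saw no energy, no distance and no bond order from the calculation.

The reactant is `O=[C:8]1C[C@H]2[NH:6][C@H:4]21`. We have a four-membered ring that carries the carbonyl group, and it shares an edge with a three-membered ring that holds the nitrogen. The product is `O=[C:8]1C[C@H]2[NH+:6]1[CH-:4]2`. Again a four-membered ring shares an edge with a three-membered ring, but now the nitrogen belongs to both rings. As drawn, N6 bears a positive formal charge and C4 a negative one. To get from one to the other, C8-N6 forms and C8-C4 breaks. C8, N6 and C4 are the three reacting atoms, and at the transition state they make a ring of three.

Now the reasoning from the structures alone. The forecaster reasoned that the carbonyl carbon shifts from carbon to nitrogen across one edge of the small ring. It reasoned that the product would again hold a four-membered and a three-membered ring, so the shift should release nothing. The forecaster argued that separated charges in the gas phase should cost energy, since the negative carbon would have no group to spread its charge. It thought that the new link between nitrogen and the carbonyl group would offer no compensation, because the nitrogen would be an ammonium centre. The product was therefore expected to lie high above the reactant. From that the forecaster inferred that the transition state should look like the product. The new bond was expected to be close to its final length, and the old bond was expected to be stretched while C8 would still bridge both atoms. The barrier should then sit close to the cost of making the product.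

We turn to the calculation, geometry first. The saddle point has C8-N6 at 1.58 Å and C8-C4 at 1.99 Å at the transition state. For reference, we have a C8-C4 distance of 1.51 Å at the reactant end of the path and a C8-N6 distance of 1.43 Å at the product end of the path. The calculation gives a single imaginary frequency of 390i cm-1, and C8-C4 makes up 80% of the stretching of the two forming and breaking bonds in the imaginary mode.

How far have the bonds changed there? A word on terms: by bond order is meant the Wiberg bond order in the IAO basis, by charge the IAO charge, at B3LYP-D3(BJ)/def2-SVP. The calculation gives C8-N6 with a bond order of 0.70 at the transition state and C8-C4 with a bond order of 0.40. On the path as a whole, along the path the bonds change in one stage, and the two forming and breaking bonds have made 65% of their change in bond order on average at the transition state. The charges come next: on the carbon that is left behind the calculation gives a charge of -0.11 e on C4 at the reactant end of the path and a charge of -0.33 e on C4 at the transition state.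

Now we need energies. The convention goes on the board: barriers are counted from the minimum at the reactant end of the path; unless something else is named they are given in electronic energy, in the gas phase, at ωB97M-V/def2-TZVP//B3LYP-D3(BJ)/def2-SVP. For the climb the calculation gives a 52.8 kcal/mol barrier in electronic energy above the minimum at the reactant end of the path at ωB97M-V/def2-TZVP//B3LYP-D3(BJ)/def2-SVP in the gas phase. For the step from end to end it gives a reaction energy of 44.7 kcal/mol in electronic energy between the minima at the two ends of the path at ωB97M-V/def2-TZVP//B3LYP-D3(BJ)/def2-SVP in the gas phase.

That leaves the guesses, one at a time. On the forming bond: the blind forecast of 1.70 Å for C8-N6 at the transition state came out 0.12 Å too long, which counts as a hit. On the breaking bond: the forecast of 2.05 Å for C8-C4 came out 0.06 Å too long, which counts as a hit. On where the saddle point sits along the path: the blind forecast that the transition state would be late holds: this is a late transition state. On the energy: the blind forecast of 46.0 kcal/mol for the barrier in electronic energy above the minimum at the reactant end of the path at ωB97M-V/def2-TZVP//B3LYP-D3(BJ)/def2-SVP in the gas phase came out 6.8 kcal/mol too low.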